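`C=[C:9]=[O:5].C[C:4](Cl)=[C:8]=O`

On C4 sit a methyl group and a chlorine atom, and right next to it stands C8, which carries a carbonyl oxygen. That is the whole of the substituted molecule, methylchloroketene, `C[C:4](Cl)=[C:8]=O`: C4 and C8 are joined by a double bond, and C8 is joined to its oxygen by another. Its partner is plain ketene, `C=[C:9]=[O:5]`. There C9 carries O5 by a double bond on one side and a methylene end on the other, and that end holds two hydrogens and no other group. So the reacting carbon C4 has two substituents, and the reacting carbon C9 has none beyond the methylene end.

The whole change, as drawn, is `C=[C:9]=[O:5].C[C:4](Cl)=[C:8]=O>>C=[C:9]1[O:5][C:8](=O)[C@:4]1(C)Cl`. The two molecules meet at two places. C4-C9 forms, joining the substituted carbon of the one molecule to the middle carbon of the other. C8-O5 forms and closes the ring, joining the carbonyl carbon of the substituted molecule to the oxygen of plain ketene. In the same step, C4-C8 drops to a single bond and C9-O5 drops to a single bond.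

The product is `C=[C:9]1[O:5][C:8](=O)[C@:4]1(C)Cl`. It holds a four-membered ring of three carbons and one oxygen. Going round the ring, the atoms are C4, C9, O5 and C8. The methyl group and the chlorine stay on C4, which now has four single bonds and is drawn as a stereocentre; neither starting molecule has one. The methylene end stays on C9 with its two hydrogens, as a carbon-carbon double bond outside the ring. C8 keeps its carbonyl oxygen, so C8 and O5 make up the ester group of the ring. O5 has gone from a carbonyl oxygen to a ring oxygen, with a carbon on each side.

For this reaction's class there is a card, counted over 44 reactions that we computed ourselves; as drawn, each is a [2+2] cycloaddition of two ketenes to a 4-alkylidene beta-lactone (the diketene type), and each has a path that joins its two ends; all of them pair ketene or a monosubstituted ketene with a disubstituted ketene, and have 8 to 10 non-hydrogen atoms in all. The level is ωB97M-V/def2-TZVP//B3LYP-D3(BJ)/def2-SVP in the gas phase, the energies are electronic, and a barrier counts from the separated molecules. Eight of ten barriers of the card lie between 9.5 kcal/mol and 20.2 kcal/mol; the median is 15.7 kcal/mol. The card's test on itself: each member is left out in turn and given the median of the others; the mean absolute error is 3.5 kcal/mol, and 43% of the estimates lie within two kcal/mol. Made without this reaction, the estimate is 15.5 kcal/mol. Its calculated barrier is 19.3 kcal/mol. Among the card's barriers this one lies inside the span that holds eight of ten. The estimate is 3.8 kcal/mol too low; this miss is about as large as the card's mean error, 3.5 kcal/mol. At the saddle point, C4-C9: between 1.63 Å and 2.05 Å in eight of ten of the card's reactions, 1.92 Å by the card's estimate, 1.78 Å in the calculation; C8-O5: between 2.18 Å and 2.51 Å in eight of ten of the card's reactions, 2.42 Å by the card's estimate, 2.46 Å in the calculation. The saddle point is early, judged by how far the bond changes have come.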